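`C[Si](C)(C)C[C:1]1=[CH:8][N:6](C)[C:2](=[O:4])[C:9]1=O>>C[Si](C)(C)C[C:1](/[CH:8]=[N:6]/C)=[C:9]=O.[C-:2]#[O+:4]`

`C[N:6]1[CH:8]=[C:1](Cc2ccccc2)[C:9](=O)[C:2]1=[O:4]>>C/[N:6]=[CH:8]/[C:1](Cc1ccccc1)=[C:9]=O.[C-:2]#[O+:4]`

The two reactions drawn here belong to one class: read from left to right, each is a loss of carbon monoxide from a pyrrole-2,3-dione to an imidoylketene.

The single change between the two structures is the group on C1: the (trimethylsilyl)methyl member has a methylene carbon bearing a trimethylsilyl group there, and the benzyl member has a methylene carbon bearing a phenyl ring. The rest of the reactant is common to both. Its five-membered ring consists of N6, C2, C9, C1 and C8. N6 carries a methyl group and is bonded to C2 and C8. C2 and C9 are adjacent carbonyl carbons, and O4 is the oxygen on C2. C8 bears one hydrogen and is joined to C1 by the carbon-carbon double bond of the ring. In both reactions two bonds break, N6-C2 and C2-C9, and none forms. The ring opens, and C2 leaves with O4 as carbon monoxide, with C2-O4 rising from a double to a triple bond. In the remaining chain, N6-C8 rises to a double bond, C1-C8 drops to a single bond and C9-C1 rises to a double bond. C1, the atom bearing the changed group, loses no neighbour; it is directly bonded to C9, an atom that loses a bond. One product of each reaction is carbon monoxide. The other is an open-chain imidoylketene, in which N6 and C8 make up the imine unit, with the methyl group still on N6, and C9 and its oxygen make up the ketene unit on C1.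

Both levels use one set of geometries, optimised at B3LYP-D3(BJ)/def2-SVP; the zero of both barriers is the reactant at its lowest located minimum; electronic energy and the gas phase apply to every barrier here; a gap is called only where it is larger than 1.0 kcal/mol. At B3LYP-D3(BJ)/def2-SVP the calculation gives 47.4 kcal/mol for the (trimethylsilyl)methyl member and 46.1 kcal/mol for the benzyl member, a gap of 1.3 kcal/mol with the benzyl member as the lower. The barriers at B3LYP-D3(BJ)/def2-TZVP are 42.1 kcal/mol for the (trimethylsilyl)methyl member and 41.3 kcal/mol for the benzyl member: the two lie 0.8 kcal/mol apart, too close to call. With the change of level the (trimethylsilyl)methyl member's barrier moves by -5.3 kcal/mol and the benzyl member's by -4.8 kcal/mol; the gap between the two, counted as the benzyl member's barrier less the (trimethylsilyl)methyl member's, changes from -1.3 kcal/mol to -0.8 kcal/mol, by 0.5 kcal/mol. Taking the counted pairs of the class together, 202 pairs of 139 reactions, a single barrier moves by a median of 5.1 kcal/mol, the gap of a pair by a median of 0.3 kcal/mol, signs left aside; eight of ten gaps stay within 0.5 kcal/mol; among the 139 pairs with a called gap at B3LYP-D3(BJ)/def2-SVP the order is the same at B3LYP-D3(BJ)/def2-TZVP for 126, the other way round for none and too close to call for 13; this pair is among those counted. Turning to a further pair of the class, the gap at B3LYP-D3(BJ)/def2-SVP stands for the gap at B3LYP-D3(BJ)/def2-TZVP, give or take 0.5 kcal/mol in eight cases of ten; against a gap's 0.3 kcal/mol, a barrier's own median move is 5.1 kcal/mol: twice as much or more; how true either level is lies outside these numbers. The gap of this pair moves by 0.5 kcal/mol, which lies within the 0.5 kcal/mol that covers eight cases of ten; the order of the two is called at B3LYP-D3(BJ)/def2-SVP and too close to call at B3LYP-D3(BJ)/def2-TZVP.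

How often such an estimate holds was counted on some computed cases of the class; for further cases it may hold less often.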